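In `C[S@:8](=[O:2])[C@@:1](C)(Cc1c(F)c(F)c(F)c(F)c1F)[CH3:4]>>C[S:8][OH:2].C[C:1](Cc1c(F)c(F)c(F)c(F)c1F)=[CH2:4]`, what about H4-O2, H4-C4 and C1-S8: which of these bonds have to be made, and which broken? As drawn, from left to right, this step is a sulfoxide syn elimination. Read the two sides and you have your answer: H4-O2 forms, while H4-C4 and C1-S8 break. What stands on the left? It is one molecule, a sulfoxide whose sulfur, S8, carries a methyl group, the oxygen O2 and the carbon C1. You will also see that S8 is drawn with a defined configuration. C1 is a quaternary carbon, and it bears two methyl groups and a pentafluorobenzyl group. Which of those methyl groups reacts? The labels pick out one of them: its carbon is C4, and H4 is one of its three hydrogens. What do you find on the right? Two separate molecules. One is methanesulfenic acid, `C[S:8][OH:2]`, where the former H4 is bonded to O2. The left side draws S8 and O2 with a double bond, and this product draws them with a single bond. Its sulfur has no defined configuration as drawn. The other product is the alkene `[CH2:4]=[C:1](C)Cc1c(F)c(F)c(F)c(F)c1F`. There C4-C1 rises to a double bond, and C4 is a terminal methylene end. C1 has no bond to sulfur on this side.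

In this class one molecule becomes two; a reaction energy here is the product side's energy less the reactant side's, taken between the separate, relaxed molecules of the two sides; the level is B3LYP-D3(BJ)/def2-SVP in the gas phase, for geometries and harmonic frequencies too; 298.15 K, every species an ideal gas at 1 atm. In electronic energy the reaction energy is 13.6 kcal/mol, in free energy -2.4 kcal/mol: this step's correction comes to -16.0 kcal/mol. By itself the entropy term is -14.0 kcal/mol: each of the two products has translation and rotation of its own, where the one reactant had a single share; the rest of the correction, -2.0 kcal/mol, is zero-point energy and thermal enthalpy. Taking every class together, over 8,144 computed steps in which one molecule becomes two, none larger than 24 non-hydrogen atoms, the corrections centre on a median of -15.1 kcal/mol, with four in five between -17.1 kcal/mol and -13.3 kcal/mol; a step of an unknown class can go by this: take 15.1 kcal/mol off its electronic reaction energy, give or take 2.0 kcal/mol. That margin comes from the steps counted, most of which lose a small molecule, and does not hold for every class: many steps that split a molecule take off about 18 kcal/mol. Set apart as this class, 93 counted steps show a median correction of -15.5 kcal/mol, with -17.1 kcal/mol to -14.4 kcal/mol for four in five; this step lies inside that range. The class's rule gives a further step's reaction energy in free energy as its electronic reaction energy less 15.5 kcal/mol, give or take 1.6 kcal/mol (how far that range reaches from its median); a margin here is on the correction alone, not on the reaction energy's own accuracy. For this step the count of molecules alone leads to -1.5 kcal/mol, the calculation to -2.4 kcal/mol: a gap of 0.9 kcal/mol, inside the count's margin of 2.0 kcal/mol. The class's rule, worked likewise: 13.6 kcal/mol less 15.5 kcal/mol gives -1.9 kcal/mol, 0.5 kcal/mol from the computed -2.4 kcal/mol, inside the class's margin of 1.6 kcal/mol; here the class's rule comes nearer. With the geometries unchanged, a better level, ωB97M-V/def2-TZVP, gives this step an electronic reaction energy of +18.6 kcal/mol. In free energy that makes +2.6 kcal/mol, which is uphill, not downhill.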